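Before trusting any barrier, look at what is drawn. In the diene `C/[CH:5]=[CH:1]/[CH:2]=[CH:6]/Cl`, C5 bears a methyl group and C6 bears a chlorine; C1 and C2 lie between them. In the second molecule, `O=C/[CH:3]=[CH:4]/Cl`, C3 carries the aldehyde group and C4 carries a chlorine. The product `C[C@H:5]1[CH:1]=[CH:2][C@@H:6](Cl)[C@@H:3](C=O)[C@@H:4]1Cl` is a six-membered ring. To reach it, C5-C4 forms and C6-C3 forms. C1-C2 rises to a double bond, while C5-C1, C2-C6 and C4-C3 each drop to a single bond. So the chlorine-bearing C6 ends up beside the aldehyde-bearing C3, and the methyl-bearing C5 beside the chlorine-bearing C4.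

At the saddle point the reacting atoms form a ring of six atoms; the approach is endo and the diene is s-cis. That geometry, like those of the minima on both sides, was optimised at B3LYP-D3(BJ)/def2-SVP in the gas phase. All other levels are single points on those geometries.

What has to be known now? How high is the barrier at the geometry's own level? What does each other level give for it? How exothermic is the step at each level? And by how much does each level differ from the geometry's own?

A convention is needed to begin with: energies are given in electronic energy at B3LYP-D3(BJ)/def2-SVP in the gas phase, unless something else is named, and a barrier is counted from the separated molecules. The calculation answers the barrier question for all levels in one breath: on the geometries optimised at B3LYP-D3(BJ)/def2-SVP, the saddle point's and those of the minima on both sides, the barrier in electronic energy above the separated molecules in the gas phase comes to 9.5 kcal/mol at B3LYP-D3(BJ)/def2-SVP, 15.1 kcal/mol at B3LYP-D3(BJ)/def2-TZVP, 12.7 kcal/mol at M06-2X/6-31G(d), 7.9 kcal/mol at PBE0-D3(BJ)/def2-SVP, 12.7 kcal/mol at PBE0-D3(BJ)/def2-TZVP and 17.0 kcal/mol at ωB97M-V/def2-TZVP.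

Now the other side of the step. The optimisation's own level yields a -43.4 kcal/mol reaction energy in electronic energy between the separate, relaxed molecules of the two sides at B3LYP-D3(BJ)/def2-SVP in the gas phase. The next single point has a -35.0 kcal/mol reaction energy in electronic energy between the separate, relaxed molecules of the two sides at B3LYP-D3(BJ)/def2-TZVP//B3LYP-D3(BJ)/def2-SVP in the gas phase. Then comes a -48.4 kcal/mol reaction energy in electronic energy between the separate, relaxed molecules of the two sides at M06-2X/6-31G(d)//B3LYP-D3(BJ)/def2-SVP in the gas phase. The fourth entry is a -52.0 kcal/mol reaction energy in electronic energy between the separate, relaxed molecules of the two sides at PBE0-D3(BJ)/def2-SVP//B3LYP-D3(BJ)/def2-SVP in the gas phase, and beside it stands a -44.5 kcal/mol reaction energy in electronic energy between the separate, relaxed molecules of the two sides at PBE0-D3(BJ)/def2-TZVP//B3LYP-D3(BJ)/def2-SVP in the gas phase. The series closes with a -45.2 kcal/mol reaction energy in electronic energy between the separate, relaxed molecules of the two sides at ωB97M-V/def2-TZVP//B3LYP-D3(BJ)/def2-SVP in the gas phase.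

What remains is the distance of each barrier from the reference, in the same order. Set against B3LYP-D3(BJ)/def2-SVP, B3LYP-D3(BJ)/def2-TZVP//B3LYP-D3(BJ)/def2-SVP raises the barrier, counted from the separated molecules, by 5.6 kcal/mol, both in electronic energy in the gas phase. Set against B3LYP-D3(BJ)/def2-SVP, M06-2X/6-31G(d)//B3LYP-D3(BJ)/def2-SVP raises the barrier, counted from the separated molecules, by 3.2 kcal/mol, both in electronic energy in the gas phase. Set against B3LYP-D3(BJ)/def2-SVP, PBE0-D3(BJ)/def2-SVP//B3LYP-D3(BJ)/def2-SVP lowers the barrier, counted from the separated molecules, by 1.6 kcal/mol, both in electronic energy in the gas phase. Set against B3LYP-D3(BJ)/def2-SVP, PBE0-D3(BJ)/def2-TZVP//B3LYP-D3(BJ)/def2-SVP raises the barrier, counted from the separated molecules, by 3.1 kcal/mol, both in electronic energy in the gas phase. Set against B3LYP-D3(BJ)/def2-SVP, ωB97M-V/def2-TZVP//B3LYP-D3(BJ)/def2-SVP raises the barrier, counted from the separated molecules, by 7.4 kcal/mol, both in electronic energy in the gas phase.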